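In the step `COC(=O)[N:7]=[N+:6]=[N-:9].Fc1ccc([C:8]#[CH:4])cc1>>COC(=O)[n:7]1[n:6][n:9][cH:4][c:8]1-c1ccc(F)cc1`, the azide carries a methoxycarbonyl group on N7, while N6 is its central nitrogen and N9 its unsubstituted end. The alkyne carries a para-fluorophenyl group on C8, and its other carbon, C4, bears a hydrogen. The step drawn here, read from left to right, is a 1,3-dipolar cycloaddition of an azide to an alkyne. Two bonds form as drawn, N7-C8 and N9-C4. In the product, N7, N6, N9, C4 and C8 stand in one ring, with the methoxycarbonyl group still on N7 and the fluorophenyl group still on C8.

The drawing alone gives no energy. How high does the calculation place the saddle point on the way to that ring? How much energy separates the two sides of the step? And how far do those numbers differ when the level of theory changes while the structures stay as they are?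

The saddle point and the minima on both sides were optimised at B3LYP-D3(BJ)/def2-SVP in the gas phase, and each further level here is a single point on those structures. Unless the sentence names something else, read every energy as electronic energy at B3LYP-D3(BJ)/def2-SVP in the gas phase and every barrier as measured from the separated molecules. For the level of the optimisation itself, the calculation arrives at a barrier of 13.7 kcal/mol in electronic energy above the separated molecules at B3LYP-D3(BJ)/def2-SVP in the gas phase. Across the whole step, from the azide and the alkyne to the ring, it finds a reaction energy that comes to -63.9 kcal/mol in electronic energy between the separate, relaxed molecules of the two sides at B3LYP-D3(BJ)/def2-SVP in the gas phase.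

Next in line is a level with the same basis set as the optimisation, and it yields a barrier of 14.1 kcal/mol in electronic energy above the separated molecules at PBE0-D3(BJ)/def2-SVP//B3LYP-D3(BJ)/def2-SVP in the gas phase. For the complete step, this single point gives a reaction energy that comes to -72.5 kcal/mol in electronic energy between the separate, relaxed molecules of the two sides at PBE0-D3(BJ)/def2-SVP//B3LYP-D3(BJ)/def2-SVP in the gas phase. In electronic energy in the gas phase, the change from B3LYP-D3(BJ)/def2-SVP to PBE0-D3(BJ)/def2-SVP//B3LYP-D3(BJ)/def2-SVP moves the barrier, counted from the separated molecules, by 0.4 kcal/mol: the two values count as about the same.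

Two levels remain, and they share a basis set that differs from that of the optimisation. One of these single points yields a barrier of 24.5 kcal/mol in electronic energy above the separated molecules at M06-2X/def2-TZVP//B3LYP-D3(BJ)/def2-SVP in the gas phase. Over the whole step, it comes out with a reaction energy that comes to -59.3 kcal/mol in electronic energy between the separate, relaxed molecules of the two sides at M06-2X/def2-TZVP//B3LYP-D3(BJ)/def2-SVP in the gas phase. In electronic energy in the gas phase, the change from B3LYP-D3(BJ)/def2-SVP to M06-2X/def2-TZVP//B3LYP-D3(BJ)/def2-SVP raises the barrier, counted from the separated molecules, by 10.8 kcal/mol.

The remaining single point on those structures yields a barrier of 22.7 kcal/mol in electronic energy above the separated molecules at ωB97X-D/def2-TZVP//B3LYP-D3(BJ)/def2-SVP in the gas phase. From the azide and the alkyne to the ring, it has a reaction energy that comes to -61.7 kcal/mol in electronic energy between the separate, relaxed molecules of the two sides at ωB97X-D/def2-TZVP//B3LYP-D3(BJ)/def2-SVP in the gas phase. In electronic energy in the gas phase, the change from B3LYP-D3(BJ)/def2-SVP to ωB97X-D/def2-TZVP//B3LYP-D3(BJ)/def2-SVP raises the barrier, counted from the separated molecules, by 9.0 kcal/mol.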